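`[Pd+:2]<-1<-2(<-[CH:6](=[CH2:5]2)C#N)([c:3]2/c(=N/c3n[nH]c(c3)C)ssn2)<-[P:1](CC[P:4]1(c1ccccc1)c1ccccc1)(c1ccccc1)c1ccccc1>>[Pd+:2]<-12(<-[c:3]3([CH2:5][C@H:6]2C#N)nss/c3=N\c2n[nH]c(c2)C)<-[P:4](c2ccccc2)(c2ccccc2)CC[P:1]1(c1ccccc1)c1ccccc1`. Start at the methyl on the pyrazole ring, a ring with its hydrogen on one of the adjacent nitrogens, and walk round to the ring carbon that carries the imine nitrogen. That nitrogen leads across to the imine carbon of the dithiazole ring, where the pair of sulfurs sits on one side and C3 on the other. C3 also bonds to the ring nitrogen, and from C3 the walk reaches the metal. At the start Pd2 bears bis(diphenylphosphino)ethane. Pd2 also holds the alkene side-on through C5 and C6, and the nitrile hangs on C6. The step is the shift of an aryl carbon from cationic palladium to a bound alkene. As drawn, C3-C5 forms, Pd2-C5 breaks, C5-C6 drops to a single bond, Pd2-C6 goes from dative to single and Pd2-C3 loosens. The source of energies and coordinates is the neural network potential OrbMol v2.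

The end drawing holds a ring of Pd2, C3, C5 and C6, with C5 now a methylene between C3 and C6, and the nitrile still on C6. Three things stay open on paper. What lies opposite what on the metal? On Pd2, C3 lies opposite P1 at the start and C6 opposite P4 at the end; forms with the ligands rearranged were not examined. Does the alkene have to turn before the step? At the start the alkene already lies near the plane of the other ligands, and the cost of turning it from an upright form is not counted. What becomes of C3 once it has its new carbon neighbour? C3 stays on Pd2 at the end in a looser hold, drawn as an arrow.

Now the shape at the three points, with the forming bond first. C3-C5 moves from 2.68 Å through 1.98 Å at the transition state to 1.51 Å. The alkene carbons come next. C6-C5 moves from 1.36 Å at the start to 1.43 Å in the transition state and to 1.54 Å at the end. Then the contacts on the metal. At the start Pd2-C3 is 2.06 Å, at the saddle point 2.14 Å. Pd2-C5 is 2.32 Å at the start, 2.35 Å in the transition structure and 2.75 Å at the end. Pd2-C6 passes from 2.13 Å in the transition structure to 2.09 Å at the end. The phosphorus pair finishes the tour. Pd2-P1 moves from 2.34 Å at the start to 2.28 Å at the transition state and to 2.23 Å at the end, and Pd2-P4 is 2.27 Å at the start, 2.30 Å in the transition state and 2.37 Å at the end.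

On to the energies. OrbMol v2 approximates ωB97M-V/def2-TZVPD, and a small network taught at that level on like steps corrected its electronic energies. Is anything else sitting beside the cation? The whole is a cation with one charge, computed without a counterion. Gas-phase electronic energy is meant, measured from the starting minimum. The climb to the saddle point is a 10.4 kcal/mol barrier. One starting conformer underlies the barrier. The step ends 10.6 kcal/mol below its start.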